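Two bonds have to break in `CC[n:5]1[n:7][c:9](CC(C)C)[o:2][c:6]1=O>>CC[N-:5][N+:7]#[C:9]CC(C)C.O=[C:6]=[O:2]`: C9-O2 and N5-C6. No new pair of atoms is joined.

The step drawn here, read from left to right, is a loss of carbon dioxide from a 1,3,4-oxadiazol-2(3H)-one to a nitrile imine.

The reactant `CC[n:5]1[n:7][c:9](CC(C)C)[o:2][c:6]1=O` holds a five-membered ring with two adjacent nitrogens, one ring oxygen and a carbonyl carbon. It carries an ethyl group on one nitrogen and a branched alkyl chain on its other ring carbon. C6 and O2 leave as carbon dioxide, `O=C=O`. N5, N7 and C9 stay joined in the open chain of `CC[N-:5][N+:7]#[C:9]CC(C)C`, drawn with a negative charge on N5, a positive charge on N7 and a triple bond between N7 and C9.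

How high is the saddle point between these two ends, and is that height a single number? How does it respond to the kind of energy, to the level and to the medium?

Begin with the height itself. The setting, unless another is named: electronic energy, ωB97M-V/def2-TZVP//B3LYP-D3(BJ)/def2-SVP, the gas phase, with a barrier measured from the reactant at its lowest located minimum. On that footing the saddle point stands at a 58.8 kcal/mol barrier above the reactant at its lowest located minimum, in electronic energy at ωB97M-V/def2-TZVP//B3LYP-D3(BJ)/def2-SVP in the gas phase.

What happens to that figure once the vibrations of the molecule enter? Zero-point energy is the vibrational energy that a molecule keeps even in its lowest vibrational state. With this term included, the step has a 55.6 kcal/mol barrier above the reactant at its lowest located minimum, in electronic energy with zero-point energy at ωB97M-V/def2-TZVP//B3LYP-D3(BJ)/def2-SVP in the gas phase. Enthalpy is the next kind of energy, and here the step has a 56.2 kcal/mol barrier above the reactant at its lowest located minimum, in enthalpy at ωB97M-V/def2-TZVP//B3LYP-D3(BJ)/def2-SVP in the gas phase. For free energy, the calculation places the saddle point at a 54.5 kcal/mol barrier above the reactant at its lowest located minimum, in free energy (harmonic, 1 atm) at ωB97M-V/def2-TZVP//B3LYP-D3(BJ)/def2-SVP in the gas phase. The treatment of the low modes brings a 54.9 kcal/mol barrier above the reactant at its lowest located minimum, in free energy (low modes after Grimme, 1 atm) at ωB97M-V/def2-TZVP//B3LYP-D3(BJ)/def2-SVP in the gas phase. The standard state is the last choice of this kind, and it brings a 54.5 kcal/mol barrier above the reactant at its lowest located minimum, in free energy (harmonic, 1 M) at ωB97M-V/def2-TZVP//B3LYP-D3(BJ)/def2-SVP in the gas phase. With both choices made, the step has a 54.9 kcal/mol barrier above the reactant at its lowest located minimum, in free energy (low modes after Grimme, 1 M) at ωB97M-V/def2-TZVP//B3LYP-D3(BJ)/def2-SVP in the gas phase.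

What if the geometries stay and the method of the energy changes? One set of structures, the saddle point and the minima on both sides as optimised at B3LYP-D3(BJ)/def2-SVP, gives a barrier in electronic energy above the reactant at its lowest located minimum in the gas phase of 53.3 kcal/mol at B3LYP-D3(BJ)/def2-SVP, 56.7 kcal/mol at M06-2X/6-311+G(d,p), 57.3 kcal/mol at M06-2X/def2-TZVP and 58.8 kcal/mol at ωB97M-V/def2-TZVP. Set against B3LYP-D3(BJ)/def2-SVP, M06-2X/6-311+G(d,p)//B3LYP-D3(BJ)/def2-SVP raises the barrier, counted from the reactant at its lowest located minimum, by 3.4 kcal/mol; both barriers are in electronic energy in the gas phase. Set against B3LYP-D3(BJ)/def2-SVP, M06-2X/def2-TZVP//B3LYP-D3(BJ)/def2-SVP raises the barrier, counted from the reactant at its lowest located minimum, by 4.0 kcal/mol; both barriers are in electronic energy in the gas phase.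

And what does a continuum around the molecule do? One solvent comes in two continuum models: going from the gas phase to a conductor-like polarizable continuum model of acetonitrile at B3LYP-D3(BJ)/def2-SVP, in electronic energy, lowers the barrier, counted from the reactant at its lowest located minimum, by 5.5 kcal/mol; going from the gas phase to the SMD (solvation model based on density) continuum model of acetonitrile at B3LYP-D3(BJ)/def2-SVP, in electronic energy, lowers the barrier, counted from the reactant at its lowest located minimum, by 4.9 kcal/mol. A second solvent also comes in two: going from the gas phase to a conductor-like polarizable continuum model of toluene at B3LYP-D3(BJ)/def2-SVP, in electronic energy, lowers the barrier, counted from the reactant at its lowest located minimum, by 2.9 kcal/mol; going from the gas phase to the SMD (solvation model based on density) continuum model of toluene at B3LYP-D3(BJ)/def2-SVP, in electronic energy, lowers the barrier, counted from the reactant at its lowest located minimum, by 2.3 kcal/mol.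

Where does the step lead once both bonds are gone? The path carries a 42.7 kcal/mol reaction energy between the minima at the two ends of the path, in electronic energy at B3LYP-D3(BJ)/def2-SVP in the gas phase. It also carries a 48.5 kcal/mol reaction energy between the minima at the two ends of the path, in electronic energy at ωB97M-V/def2-TZVP//B3LYP-D3(BJ)/def2-SVP in the gas phase.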